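In `CC(=O)[N-:3][N+:5](C)=[CH2:4].N#C[CH:9]=[CH2:2]>>CC(=O)[N:3]1[N:5](C)[CH2:4][CH2:2][C@@H:9]1C#N` the bonds to be made are C4-C2 and N3-C9. As drawn, from left to right, this step is a 1,3-dipolar cycloaddition of an azomethine imine to an alkene.

What does each molecule bring to these bonds? The azomethine imine offers a chain of three atoms: N3, N5 and C4. N3 carries the negative formal charge and an acetyl group. N5 carries the positive formal charge and a methyl group. C4 is a methylene end, doubly bonded to N5. The alkene has a methylene end at C2 and, at C9, one hydrogen and the cyano group.

Which end meets which? C4 of the azomethine imine meets C2, the methylene end of the alkene, and N3 meets C9, the carbon with the cyano group.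

Which bonds are lost? None entirely: C4-N5 drops to a single bond, and C2-C9 drops to a single bond.

What does the product look like? It is a five-membered ring of N3, N5, C4, C2 and C9, with both nitrogens neutral. C9 now bears four different substituents and is drawn as a stereocentre of one configuration.

Each barrier stands above the separated molecules; one level serves throughout, B3LYP-D3(BJ)/def2-SVP, and the energies are electronic; every structure stays as optimised in the gas phase; a solvent model changes the energy alone. The path computed for this step runs through the exo saddle point, though the endo one is lower in energy. For this step the calculation gives a barrier of 3.7 kcal/mol in a conductor-like polarizable continuum model of acetonitrile and of 2.7 kcal/mol in the SMD (solvation model based on density) continuum model of acetonitrile, and the shift is -1.0 kcal/mol. Taking the 247 counted steps of the class together, the median shift of the barrier is -0.7 kcal/mol; eight of ten lie between -1.2 kcal/mol and -0.4 kcal/mol; this step, itself counted, lies within that span. With a further step of the class in view, take 0.7 kcal/mol off the value in the conductor-like model of acetonitrile, and the result estimates that step's barrier in the SMD model of acetonitrile; that estimate has a margin of 0.5 kcal/mol (so far does the span reach from its median); such a margin leaves each model's own error aside; at 0.5 kcal/mol the margin is over half of the median's 0.7 kcal/mol: the rule says which way the barrier shifts rather than how far. Taking this step as the case, 3.7 kcal/mol less 0.7 kcal/mol is 3.0 kcal/mol; the calculation in the SMD model of acetonitrile gives 2.7 kcal/mol; the two lie 0.3 kcal/mol apart, inside the margin; with nothing taken off the gap would be 1.0 kcal/mol.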